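An ethyl group on one bridgehead carbon, a hydrogen on the other, and a trifluoromethyl group on each carbon of one of the two carbon bridges: these are what the drawing places at the reacting atoms of `CC[C@@:3]12O[C@@H:2]([CH:1]=[CH:5]1)[C:8](C(F)(F)F)=[C:9]2C(F)(F)F>>CC[c:3]1o[cH:2][cH:1][cH:5]1.FC(F)(F)[C:8]#[C:9]C(F)(F)F`. The step drawn here, read from left to right, is a retro-Diels-Alder loss of an alkyne from a 7-oxanorbornadiene to a furan. The reactant is a bicycle with C3 and C2 as its bridgeheads. C3 bears the ethyl group and carries no hydrogen, C2 bears a hydrogen, and the ring oxygen joins the two as a one-atom bridge. Two two-carbon bridges span the same bridgeheads. In one, C1 and C5 carry a hydrogen each and share a double bond, with C1 attached to C2 and C5 attached to C3. In the other, C8 and C9 carry the trifluoromethyl groups and share a double bond, with C8 attached to C2 and C9 attached to C3. The six carbons C3, C5, C1, C2, C8 and C9 form a six-membered ring, and the oxygen bridges it. Two bonds break: C3-C9 breaks and C2-C8 breaks, and the unit of C8 and C9 leaves as a separate molecule with its two trifluoromethyl groups. No bond forms between atoms that are unbonded in the reactant. In the furan, C5-C1 drops to a single bond, while C3-C5 and C1-C2 each rise to a double bond; C3 keeps the ethyl group, C2 keeps its hydrogen, and the oxygen stays bonded to both. In the alkyne, C8 and C9 are joined by a triple bond, and each bears one trifluoromethyl group. Counted from the reactant at its lowest located minimum: electronic energies, gas phase, geometries from B3LYP-D3(BJ)/def2-SVP throughout. Between M06-2X/def2-TZVP and ωB97M-V/def2-TZVP this step's barrier moves by +4.0 kcal/mol: from 33.6 kcal/mol to 37.6 kcal/mol. The class's own record, 153 steps computed alike: a median move of +3.8 kcal/mol, eight of ten from +3.4 kcal/mol to +4.3 kcal/mol: this step lies inside that span. For a next step of this class computed alike: add the class's median to the barrier at M06-2X/def2-TZVP and allow for 0.5 kcal/mol: so near the sum came to the barrier at ωB97M-V/def2-TZVP in eight of ten or more of these steps. Held against this step: the sum, 37.4 kcal/mol, lies 0.2 kcal/mol from the barrier at ωB97M-V/def2-TZVP, 37.6 kcal/mol: inside the allowance.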